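The step as drawn is `c1csc([C:8]#[N+:6][O-:2])c1.Br[CH:4]=[CH2:3]>>Br[C@@H:4]1[C:8](c2cccs2)=[N:6][O:2][CH2:3]1`. On C8 sits a thiophene ring, joined through one of its ring carbons, and C8 is bonded to N6, which is bonded to O2. On C4 sits a bromine atom, and its neighbour C3 is a bare methylene end. Partner A is `[O-:2][N+:6]#[C:8]c1cccs1`, which bears O2, N6 and C8, and partner B is `[CH2:3]=[CH:4]Br`, which bears C3 and C4.

The step drawn here, read from left to right, is a 1,3-dipolar cycloaddition of a nitrile oxide to an alkene.

Two bonds form, C8-C4 and O2-C3, and they close a ring of five atoms: C8, N6, O2, C3 and C4. No bond breaks. C4-C3 drops to a single bond, and C8-N6 is drawn triple on the left and double on the right. The bromine and the thiophene ring end up on neighbouring ring atoms, C4 and C8.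

How close have the reacting ends come at the transition state? The optimised structure has lengths of 2.19 Å for C8-C4 and 2.21 Å for O2-C3 at the transition state, against C8-C4 at 1.50 Å at the product end of the path and O2-C3 at 1.44 Å.

How far has each new bond come? Here by bond order is meant the Wiberg bond order in the IAO basis, at B3LYP-D3(BJ)/def2-SVP. The calculation finds a bond order of 0.31 for C8-C4 at the transition state and a bond order of 0.27 for O2-C3. In the old framework the same structure has a bond order of 1.63 for C4-C3 and a bond order of 2.02 for C8-N6. C8-C4 has made 31% of its change in bond order, and O2-C3 has made 28% of its change in bond order.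

Where between reactants and product does this point lie? On average the two forming bonds stand at 29% of their change in bond order, and this is an early transition state. Does anything interrupt the path on its way to the ring? The path has a single stage.

How high is the climb? Unless the sentence names something else, read every energy as electronic energy with zero-point energy at ωB97M-V/def2-TZVP on geometries from B3LYP-D3(BJ)/def2-SVP in the gas phase and every barrier as measured from the separated molecules. The step needs a 15.0 kcal/mol barrier above the separated molecules, in electronic energy with zero-point energy at ωB97M-V/def2-TZVP//B3LYP-D3(BJ)/def2-SVP in the gas phase.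

What does it cost to bend each partner into shape, and what comes back once they meet? The 20.0 kcal/mol of electronic energy to distort partner A, the 5.7 kcal/mol of electronic energy to distort partner B and the electronic interaction energy of -15.5 kcal/mol between them add up to the barrier of 10.2 kcal/mol in electronic energy above the separated molecules at B3LYP-D3(BJ)/def2-SVP in the gas phase.

Which pair of frontier orbitals lies closer in energy? The gap from the HOMO of partner A to the LUMO of partner B at B3LYP-D3(BJ)/def2-SVP, 6.0 eV, is larger than the gap from the HOMO of partner B to the LUMO of partner A at B3LYP-D3(BJ)/def2-SVP, 5.3 eV.

Where does the step end? The closed ring `Br[C@H]1CON=C1c1cccs1` comes with a -46.2 kcal/mol reaction energy between the separate, relaxed molecules of the two sides, in electronic energy with zero-point energy at ωB97M-V/def2-TZVP//B3LYP-D3(BJ)/def2-SVP in the gas phase.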